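`CS/[CH:6]=[CH:3]/[CH:1]=[CH2:8].CCC[CH:4]=[O:9]`

Let us look at what hangs on the reacting atoms. C6 carries the methylthio group and is one end of the diene `[CH2:8]=[CH:1]/[CH:3]=[CH:6]/SC`; C8, the other end, is a bare methylene. Next to C6 stands C3, and next to C8 stands C1. In `CCC[CH:4]=[O:9]` the carbonyl carbon C4 carries the propyl chain and one hydrogen, and O9 is the carbonyl oxygen. The full step on our board is `CS/[CH:6]=[CH:3]/[CH:1]=[CH2:8].CCC[CH:4]=[O:9]>>CCC[C@H:4]1[C@@H:6](SC)[CH:3]=[CH:1][CH2:8][O:9]1`. The step drawn here, read from left to right, is a hetero-Diels-Alder reaction of a diene with a heterodienophile.

We draw C6-C4 and C8-O9 as the two new bonds, and they close a six-membered ring that holds O9. C3-C1 rises to a double bond, while C6-C3 and C1-C8 each drop to a single bond, and C4-O9 drops to a single bond as well.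

What should we make of this from the structures alone? The forecaster reasoned that a simple carbonyl group with no Lewis acid beside it would be a sluggish dienophile. The forecaster argued that three pi bonds would be traded for two sigma bonds and a new carbon-carbon pi bond, with a six-membered ring gained. It thought the strong carbonyl pi bond would keep the energy release below that of an all-carbon case, and it expected the methylthio group to lose its conjugation with the diene. The step should still be clearly downhill.

Now we turn to the calculation. The transition state we follow is endo, with propyl as the reference group, and its reacting atoms form a ring of six atoms. Before any energy we fix the terms: unless the sentence names something else, read every energy as electronic energy at ωB97M-V/def2-TZVP on geometries from B3LYP-D3(BJ)/def2-SVP in the gas phase and every barrier as measured from the separated molecules. The calculation arrives at a 27.5 kcal/mol barrier in electronic energy above the separated molecules at ωB97M-V/def2-TZVP//B3LYP-D3(BJ)/def2-SVP in the gas phase. The blind forecast of 28.0 kcal/mol for the barrier in electronic energy above the separated molecules at ωB97M-V/def2-TZVP//B3LYP-D3(BJ)/def2-SVP in the gas phase turned out 0.5 kcal/mol too high, which counts as a hit.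

Where do we count from? The separated molecules are one zero, and the complex at the reactant end of the path is the other. From there we face a 30.9 kcal/mol barrier in electronic energy above the complex of the two partners at ωB97M-V/def2-TZVP//B3LYP-D3(BJ)/def2-SVP in the gas phase. Now we compare the two zeros on the footing of the geometries. Counted from the complex of the two partners the barrier in electronic energy at B3LYP-D3(BJ)/def2-SVP in the gas phase is 4.9 kcal/mol higher than counted from the separated molecules. Keep basis-set superposition in mind: with a double-zeta basis, partners that sit close use each other's basis functions, so the complex and the saddle point both come out a few kcal/mol too low relative to the separated molecules.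

How high is the climb once we change the method? One set of structures, the saddle point and the minima on both sides as optimised at B3LYP-D3(BJ)/def2-SVP, gives a barrier in electronic energy above the separated molecules in the gas phase of 22.5 kcal/mol at B3LYP-D3(BJ)/def2-SVP, 31.3 kcal/mol at B3LYP/6-31G(d), 23.9 kcal/mol at M06-2X/6-31G(d), 20.6 kcal/mol at PBE0-D3(BJ)/def2-SVP and 27.5 kcal/mol at ωB97M-V/def2-TZVP. We take the shifts one at a time. Going from B3LYP-D3(BJ)/def2-SVP to B3LYP/6-31G(d)//B3LYP-D3(BJ)/def2-SVP, in electronic energy in the gas phase, raises the barrier, counted from the separated molecules, by 8.8 kcal/mol. In the same way, going from B3LYP-D3(BJ)/def2-SVP to M06-2X/6-31G(d)//B3LYP-D3(BJ)/def2-SVP, in electronic energy in the gas phase, raises the barrier, counted from the separated molecules, by 1.4 kcal/mol. And for our third comparison, going from B3LYP-D3(BJ)/def2-SVP to PBE0-D3(BJ)/def2-SVP//B3LYP-D3(BJ)/def2-SVP, in electronic energy in the gas phase, lowers the barrier, counted from the separated molecules, by 1.9 kcal/mol.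

Now we go on to the product `CCC[C@@H]1OCC=C[C@@H]1SC`. The calculation reaches a reaction energy of -19.4 kcal/mol in electronic energy between the minima at the two ends of the path at ωB97M-V/def2-TZVP//B3LYP-D3(BJ)/def2-SVP in the gas phase. We also note a reaction energy of -16.4 kcal/mol in electronic energy between the minima at the two ends of the path at B3LYP-D3(BJ)/def2-SVP in the gas phase. The step carries a reaction energy of -26.2 kcal/mol in electronic energy between the separate, relaxed molecules of the two sides at ωB97M-V/def2-TZVP//B3LYP-D3(BJ)/def2-SVP in the gas phase. The blind forecast of -20.0 kcal/mol for the reaction energy in electronic energy between the separate, relaxed molecules of the two sides at ωB97M-V/def2-TZVP//B3LYP-D3(BJ)/def2-SVP in the gas phase turned out 6.2 kcal/mol too high.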